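`CO[C:2]1=[CH:9][CH:1]=[CH:6]C1.N#C[C:7]#[C:8]C#N`

A methoxy group sits on C2 of the five-membered ring in `CO[C:2]1=[CH:9][CH:1]=[CH:6]C1`, and a cyano group sits on each of the two alkyne carbons, C7 and C8, of `N#C[C:7]#[C:8]C#N`. The product as drawn is `CO[C@:2]12C[C@H:6]([CH:1]=[CH:9]1)[C:8](C#N)=[C:7]2C#N`.

The step drawn here, read from left to right, is a Diels-Alder reaction with an alkyne as the dienophile.

Which atoms of the ring make up the diene? C2 is double-bonded to C9, C9 is singly bonded to C1, and C1 is double-bonded to C6. The diene runs along these four carbons, with C2 and C6 as its ends. The fifth ring atom is an unlabelled methylene carbon, joined to C2 and to C6.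

What sits at the reacting atoms? C2 bears the methoxy oxygen and no hydrogen. C9, C1 and C6 each bear one hydrogen. C7 and C8 bear no hydrogen, only their cyano groups, and they are joined to each other by the triple bond.

Which atom meets which? The labels pair C2 with C7 and C6 with C8. Two bonds form: C2-C7 and C6-C8.

What becomes of the bonds already present? C2-C9 drops to a single bond, and so does C1-C6. C9-C1 rises to a double bond. The triple bond C7-C8 becomes a double bond. At the saddle point the reacting atoms form a ring of six atoms: C2, C9, C1, C6, C8 and C7.

What is new in the product? It is bicyclic, and the methylene carbon is now a bridge between C2 and C6. C2 now bears the new bond to C7 beside its methoxy group, and C6 bears the new bond to C8 beside its hydrogen.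

Both barriers count from the separated molecules, at B3LYP-D3(BJ)/def2-SVP in the gas phase, with geometries and harmonic frequencies of that level; in this class two molecules meet at the saddle point. Zero-point energy is what a molecule's vibrations keep at absolute zero; a barrier takes in its change from starting point to saddle point. In electronic energy 2.2 kcal/mol, with zero-point energy 3.3 kcal/mol: this reaction's correction comes to +1.1 kcal/mol. 78 reactions of the class are counted: their median correction is +1.0 kcal/mol, and four of five run from +0.6 kcal/mol to +1.2 kcal/mol. Adding 1.0 kcal/mol to the electronic barrier of each of these reactions gave the one with zero-point energy to within 0.4 kcal/mol in at least four cases in five: the margin to keep. For this reaction the sum is 3.2 kcal/mol, the computed barrier 3.3 kcal/mol: a gap of 0.1 kcal/mol, inside the margin.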